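`COc1ccccc1[C:1]1=[CH:5][C@@H:9](C)[N:7]=[N:8][CH2:4]1`

C9-N7 and C4-N8 are the two bonds that have to break; no bond forms between atoms that are not already joined. The whole change, with its atoms labelled, is `COc1ccccc1[C:1]1=[CH:5][C@@H:9](C)[N:7]=[N:8][CH2:4]1>>COc1ccccc1[C:1](/[CH:5]=[CH:9]/C)=[CH2:4].[N:7]#[N:8]`.

The starting material is `COc1ccccc1C1=C[C@@H](C)N=NC1`, or with labels `COc1ccccc1[C:1]1=[CH:5][C@@H:9](C)[N:7]=[N:8][CH2:4]1`. It is a six-membered ring of four carbons and two neighbouring nitrogens, and the ring carries one carbon-carbon double bond and one nitrogen-nitrogen double bond. Going round it, C1 is double-bonded to C5, C5 has one hydrogen and is joined to C9, C9 is joined to N7, N7 is double-bonded to N8, N8 is joined to C4, and C4, a methylene carbon, is joined back to C1. Two groups sit on this ring. C1 carries a benzene ring with a methoxy group on the ring carbon next to the point of attachment. C9 is a stereocentre, next to N7, and carries a methyl group and one hydrogen.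

At the nitrogens, N8-N7 rises to a triple bond, and the pair leaves as dinitrogen, `N#N`. In the carbon frame, C9-C5 rises to a double bond, C1-C4 rises to a double bond, and C5-C1 drops to a single bond.

The six-membered ring is gone, and its four carbons remain as an open chain, the diene `C=C(/C=C/C)c1ccccc1OC`, labelled `COc1ccccc1[C:1](/[CH:5]=[CH:9]/C)=[CH2:4]`. C4 is now a methylene end of that chain. C1, next to it, still carries the methoxy-bearing benzene ring, which puts that group on an inner carbon of the diene. C5 keeps its one hydrogen. C9 keeps its methyl group and its hydrogen, and is a stereocentre no longer. The double bond at C9-C5 is drawn in the (E) form, with the methyl group and C1 on opposite sides of it.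

For this reaction's class there is a card, counted over 36 reactions that we computed ourselves; as drawn, each is a retro-Diels-Alder loss of dinitrogen from a 3,6-dihydropyridazine to a diene, and each has a path that joins its two ends; all of them are computed here along the path that forms the new stereogenic double bond in the (E) form, start from a 3,6-dihydropyridazine with groups beside nitrogen and on the double bond, and vary in the group on a double-bond carbon of 3,6-dihydropyridazine, with a fixed methyl group on the saturated ring carbon on the far side of the double bond; the card was counted without this reaction, of which the same holds. A barrier counts from the minimum at the reactant end of the path; all energies are electronic, at ωB97M-V/def2-TZVP//B3LYP-D3(BJ)/def2-SVP in the gas phase. The card's barriers have a median of 12.3 kcal/mol, which is the card's estimate for this reaction; eight of ten lie between 11.6 kcal/mol and 12.9 kcal/mol. How far such an estimate carries, the members show: left out in turn and given the median of the others, they are missed by 0.5 kcal/mol on the mean; for 97% of them the estimate lies within two kcal/mol. For this reaction the calculation gives a barrier of 12.6 kcal/mol. Against the card's middle eight tenths this barrier lies inside the span. The estimate came out 0.3 kcal/mol too low, a miss about as large as the card's mean error of 0.5 kcal/mol. At the saddle point, for C9-N7 eight of ten of the card's reactions have 1.84 Å to 1.90 Å; their median, the estimate, is 1.88 Å, and the calculation gives 1.89 Å, 0.01 Å from it; for C4-N8 eight of ten of the card's reactions have 1.74 Å to 1.81 Å; their median, the estimate, is 1.78 Å, and the calculation gives 1.77 Å, 0.01 Å from it. As judged by how far its bonds have changed, the saddle point is early.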